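`CO[C:1]1=[C:9](C(C)C)[C@H:2]2CC[C@@H:5]1[C:6]2=[O:8]>>CO[C:1]1=[CH:5]CC[CH:2]=[C:9]1C(C)C.[C-:6]#[O+:8]`

`CO[C:1]1=[C:9](C=O)[C@H:2]2CC[C@@H:5]1[C:6]2=[O:8]>>CO[C:1]1=[CH:5]CC[CH:2]=[C:9]1C=O.[C-:6]#[O+:8]`

The two reactions shown share their class: either one, taken from left to right as drawn, is a cheletropic loss of carbon monoxide from a cyclic ketone to a diene.

One group separates the two drawings: C9 carries an isopropyl group in the isopropyl member and a formyl group in the formyl member. The rest of this note goes for both members. Left-hand side: one molecule, a bridged bicyclic ketone. Its bridgeheads are C2 and C5, and three bridges join them: C6 alone, with O8 on it as the ketone oxygen; two methylene carbons; and the pair C9 and C1, double-bonded to each other. Right-hand side: two molecules, a diene with a six-membered ring, and carbon monoxide. Two bonds break, C2-C6 and C5-C6, so C6 and O8 stand apart from the ring as carbon monoxide. C6-O8, a double bond on the left, is a triple bond on the right. C2-C9 and C1-C5 each rise to a double bond, and C9-C1 drops to a single bond. Position of the changed group: directly on C9 on both sides, and C9 is itself an atom whose bonds change. On the left, C9 is also next to C2, one end of a breaking bond. On the right, the group sits on a diene carbon, with C9 double-bonded to C2 and single-bonded to C1.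

Lower means more negative or less positive, and a lower member is named only where the two differ by more than 1.0 kcal/mol; at neither level is a structure relaxed again: reactants and products stand as optimised at B3LYP-D3(BJ)/def2-SVP; the reaction energies compared are electronic ones, for the gas phase; either member's reaction energy is a difference between the separate, relaxed molecules of the two sides: right-hand side less left-hand side.

For the reaction energy at B3LYP-D3(BJ)/def2-SVP the calculation returns 8.3 kcal/mol for the isopropyl member and 12.8 kcal/mol for the formyl member; the two differ by 4.5 kcal/mol, with the isopropyl member the lower.

Taken at ωB97M-V/def2-TZVP, the reaction energy is 5.0 kcal/mol in the isopropyl member's case and 7.5 kcal/mol in the formyl member's; the difference comes to 2.5 kcal/mol, and the lower value belongs to the isopropyl member.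

The formyl member's reaction energy less the isopropyl member's equals the energy of an exchange on paper, in which the formyl member's reaction runs forwards and the isopropyl member's backwards.

Putting ωB97M-V/def2-TZVP in place of B3LYP-D3(BJ)/def2-SVP shifts the isopropyl member's reaction energy by -3.3 kcal/mol and the formyl member's by -5.3 kcal/mol: the difference goes from +4.5 kcal/mol to +2.5 kcal/mol, a change of 2.0 kcal/mol.

The count for this class covers 320 pairs built from 264 reactions: the median sizes are 4.5 kcal/mol for the shift of a reaction energy and 0.5 kcal/mol for the change of a difference; in eight pairs out of ten the change stays at 1.1 kcal/mol or less; ranking is possible at B3LYP-D3(BJ)/def2-SVP for 192 pairs: at ωB97M-V/def2-TZVP the ranking comes out the same in 148, opposite in none, too close to call in 44; that count includes this pair.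

For a pair of the class that was not counted, take the difference at ωB97M-V/def2-TZVP to be its value at B3LYP-D3(BJ)/def2-SVP: within 1.1 kcal/mol of that value eight times out of ten; of the 192 ranked pairs the ranking survives in 148; for a single reaction energy the median shift is 4.5 kcal/mol, two times the difference's 0.5 kcal/mol or more; whether either level is right in itself, these counts do not say.

Carried over unchanged, this pair's difference would be off by 2.0 kcal/mol, outside the 1.1 kcal/mol allowed; the ranking is the same both times: the isopropyl member lies lower at B3LYP-D3(BJ)/def2-SVP and at ωB97M-V/def2-TZVP.

How often such an estimate holds was counted on some computed cases of the class; for further cases it may hold less often.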